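The step `C1C[N+:6]([O-:2])=[CH:3]C1.C[C:7]#[C:5]c1ccco1>>C[C:7]1=[C:5](c2ccco2)[O:2][N:6]2CCC[C@H:3]21` has two bonds to make, C3-C7 and O2-C5, and as drawn no pair of atoms comes apart. C3-N6 drops to a single bond. C7-C5, a triple bond in the alkyne, is a double bond in the product. On the left stands a five-membered ring that holds N6 and C3, with O2 attached to N6; in the alkyne, C7 carries the methyl group and C5 the furan ring. The new ring of the product runs through O2, N6, C3, C7 and C5, and it shares C3-N6 with the older ring. As drawn, from left to right, this step is a 1,3-dipolar cycloaddition of a nitrone to an alkyne.

At the saddle point the reacting atoms form a ring of five atoms. That saddle point and the minima on both sides were optimised at B3LYP-D3(BJ)/def2-SVP, and each further level discussed here is a single point on those geometries. This discussion concerns this one saddle point alone. How high is its barrier at each level? And how far does each single-point barrier differ from the one at the geometry's own level?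

Unless the sentence names something else, read every energy as electronic energy at B3LYP-D3(BJ)/def2-SVP in the gas phase and every barrier as measured from the separated molecules. The geometry's own level places the step at a 10.6 kcal/mol barrier at B3LYP-D3(BJ)/def2-SVP in the gas phase, in electronic energy, above the separated molecules. The first single point gives a 15.7 kcal/mol barrier at ωB97M-V/def2-TZVP//B3LYP-D3(BJ)/def2-SVP in the gas phase, in electronic energy, above the separated molecules. Next comes a 16.3 kcal/mol barrier at ωB97X-D/6-311+G(d,p)//B3LYP-D3(BJ)/def2-SVP in the gas phase, in electronic energy, above the separated molecules.

What separates the two ends of the step? The geometry's own level returns a -47.7 kcal/mol reaction energy at B3LYP-D3(BJ)/def2-SVP in the gas phase, in electronic energy, between the separate, relaxed molecules of the two sides. The first single point returns a -48.8 kcal/mol reaction energy at ωB97M-V/def2-TZVP//B3LYP-D3(BJ)/def2-SVP in the gas phase, in electronic energy, between the separate, relaxed molecules of the two sides. The second returns a -46.2 kcal/mol reaction energy at ωB97X-D/6-311+G(d,p)//B3LYP-D3(BJ)/def2-SVP in the gas phase, in electronic energy, between the separate, relaxed molecules of the two sides.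

Now the shift at each single-point level, in the same sequence. In electronic energy in the gas phase, the change from B3LYP-D3(BJ)/def2-SVP to ωB97M-V/def2-TZVP//B3LYP-D3(BJ)/def2-SVP raises the barrier, counted from the separated molecules, by 5.1 kcal/mol. In electronic energy in the gas phase, the change from B3LYP-D3(BJ)/def2-SVP to ωB97X-D/6-311+G(d,p)//B3LYP-D3(BJ)/def2-SVP raises the barrier, counted from the separated molecules, by 5.7 kcal/mol.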